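Here is today's reaction, so look at it with me: `CC(C)(C)[C@@H:1]1[CH:9]=[CH:7][CH2:6][CH:4]=[CH:8]1>>CC(C)(C)[c:1]1[cH:9][cH:7][cH:6][cH:4][cH:8]1.[H][H]`. H1-H6 has to be made, and H1-C1 and C6-H6 have to be broken.

What are you looking at on the left? A six-membered ring with two double bonds, C9-C7 and C4-C8. C1 carries the tert-butyl group and one hydrogen, H1. C6 is a methylene carbon, and H6 is one of its two hydrogens. How do C1 and C6 relate to each other? They stand opposite each other in the ring: going from C1 to C6 you pass C9 and C7 on one side, C8 and C4 on the other. Each double bond therefore stands between the two saturated carbons.

What is on the right? Two products: the six-membered ring with its tert-butyl group still on C1 and all its ring atoms now drawn alike, and a molecule of dihydrogen built from H1 and H6. Count the atoms as a check: nothing comes in from outside, and the two products hold every atom of the reactant.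

So what happens to the ring bonds? With H1 and H6 gone, C1 has three neighbours, namely the tert-butyl carbon, C9 and C8. C6 has three as well: C7, C4 and its remaining hydrogen. C1-C9 and C1-C8 gain double-bond character, and so do C7-C6 and C6-C4. C9-C7 and C4-C8 end as bonds of the drawn product ring, all six of them alike. All of these changes belong to the same step, with one saddle point between the reactant and the two products. Note what that asks of you as a reader of the drawing: H1 and H6 have to meet, and the carbons that hold them are not neighbours.

How high does that saddle point stand?

Energies are electronic, at B3LYP-D3(BJ)/def2-SVP; the barrier is counted from the minimum at the reactant end of the path; each number in a solvent rests on single points at the gas-phase geometries and is set against the gas phase; 0.5 kcal/mol or less counts as about the same.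

For this step the calculation finds a barrier of 45.2 kcal/mol in the gas phase.

For acetonitrile, the conductor-like model lowers the barrier by 0.8 kcal/mol; SMD lowers it by 0.5 kcal/mol: the second counts as about the same as in the gas phase.

For toluene, the conductor-like model lowers the barrier by 0.4 kcal/mol; SMD leaves it unchanged to the tenth of a kcal/mol: both count as about the same as in the gas phase.

Acetonitrile and toluene leave the barrier about where the other does, 0.4 kcal/mol apart, both in the conductor-like model.

By charge is meant the IAO charge.

The named atoms are the ring carbons C1, C9, C7, C6, C4 and C8 and the hydrogens H1 and H6: at them H1-C1 and C6-H6 break, H1-H6 forms, and the ring bonds C1-C9, C1-C8, C7-C6, C6-C4, C9-C7 and C4-C8 change their bond order.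

Signs aside, the named atoms bear 0.33 e less charge at the transition state than at the reactant end of the path.

In every 100 steps computed alike whose named atoms bear over 0.10 e less charge, signs aside, at the transition state, acetonitrile in the conductor-like model lowers the barrier in 31, raises it in 34 and leaves it about the same in 35: this step belongs to the 31 with the lower barrier; in SMD acetonitrile leaves this step's barrier about the same.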